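`C=C[C:7]#[N+:2][O-:1].O=C/[CH:9]=[CH:3]/C(F)(F)F>>C=C[C:7]1=[N:2][O:1][C@@H:9](C=O)[C@@H:3]1C(F)(F)F`

`C=C[C:7]#[N+:2][O-:1].O=C/[CH:9]=[CH:3]/Cl>>C=C[C:7]1=[N:2][O:1][C@@H:9](C=O)[C@@H:3]1Cl`

The two reactions drawn here belong to one class: read from left to right, each is a 1,3-dipolar cycloaddition of a nitrile oxide to an alkene.

The trifluoromethyl member and the chloro member start from the same nitrile oxide: a vinyl group on C7, a triple bond C7-N2, and O1 on N2, with the plus charge on N2 and the minus charge on O1. The alkene partners share their skeleton as well: a double bond C3-C9 with an aldehyde group on C9 and one hydrogen on each of the two carbons, the aldehyde group and the group on C3 drawn trans across the double bond. In both reactions two bonds form, C7-C3 and O1-C9. The double bond C3-C9 drops to a single bond, and the triple bond C7-N2 becomes a double bond. The one group that differs stands on C3, an atom that takes a new bond: a trifluoromethyl group in the trifluoromethyl member, a chlorine atom in the chloro member. Each product is a five-membered ring made of C7, N2, O1, C9 and C3, with the formal charges gone. In that ring the vinyl group stays on C7, the aldehyde group on C9, and the trifluoromethyl group or the chlorine atom on C3.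

One set of geometries, from the gas phase, serves both media; the zero of both barriers is the separated molecules; electronic energy and the level B3LYP-D3(BJ)/def2-SVP apply to every barrier here; a gap is called only where it is larger than 1.0 kcal/mol.

The barriers in the gas phase are 4.3 kcal/mol for the trifluoromethyl member and 8.2 kcal/mol for the chloro member, a gap of 3.9 kcal/mol with the trifluoromethyl member as the lower.

The trifluoromethyl member's barrier stands at 7.1 kcal/mol and the chloro member's at 10.7 kcal/mol in a conductor-like polarizable continuum model of acetonitrile; between the two lies a gap of 3.6 kcal/mol, the trifluoromethyl member being the lower.

Going from the gas phase to the conductor-like model of acetonitrile, the barrier of the trifluoromethyl member moves by +2.8 kcal/mol, that of the chloro member by +2.5 kcal/mol; with its sign, as the chloro member's barrier less the trifluoromethyl member's, the gap reads +3.9 kcal/mol and then +3.6 kcal/mol: a move of 0.3 kcal/mol.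

Over 781 counted pairs, made of 884 reactions of this class, the same change of medium moves a barrier by 1.6 kcal/mol in the median and a pair's gap by 0.3 kcal/mol, sizes without sign; eight of ten gaps move by 0.7 kcal/mol or less; of the 445 pairs whose gap is called in the gas phase, the order in the conductor-like model of acetonitrile is the same in 388, the reverse in 1 and too close to call in 56; the count takes in this pair too.

With a further pair of the class in view, what the gap is in the gas phase serves as the estimate in the conductor-like model of acetonitrile, and eight of ten stay within 0.7 kcal/mol of that; against a gap's 0.3 kcal/mol, a barrier's own median move is 1.6 kcal/mol: twice as much or more; what is counted is what the change of medium does to a pair's gap, not the error of the continuum model.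

This pair's own move of the gap, 0.3 kcal/mol, lies within the 0.7 kcal/mol that covers eight cases of ten; and the order stands: the lower barrier is the trifluoromethyl member's in the gas phase and in the conductor-like model of acetonitrile.

How often such an estimate holds was counted on some computed cases of the class; for further cases it may hold less often.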